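`C/[N+:3]([O-:8])=[CH:2]/C1CC1.FC(F)(F)C[C:7]#[CH:1]>>C[N:3]1[O:8][CH:1]=[C:7](CC(F)(F)F)[C@H:2]1C1CC1`

`C/[N+:3]([O-:8])=[CH:2]/C1CC1.FC[C:7]#[CH:1]>>C[N:3]1[O:8][CH:1]=[C:7](CF)[C@@H:2]1C1CC1`

Read from left to right, both reactions drawn here are of one class: each is a 1,3-dipolar cycloaddition of a nitrone to an alkyne.

Both reactions start from one nitrone. N3 carries a methyl group and the positive charge, O8 carries the negative charge, and N3 is double-bonded to C2, which holds a cyclopropyl ring and one hydrogen. Both partners are terminal alkynes, with C7 triple-bonded to C1; C1 holds a hydrogen and C7 holds a methylene carbon. In each reaction C2-C7 forms and O8-C1 forms, two new bonds. Nothing breaks outright. C2-N3 drops to a single bond, and C7-C1 drops to a double bond. The one change between the reactions lies on that methylene carbon. In the trifluoromethyl member it carries a trifluoromethyl group, and in the fluoro member it carries a single fluorine. Neither group stands on a reacting atom: the methylene carbon lies between the group and C7. Each product is a ring of five atoms, running N3, O8, C1, C7, C2, with its double bond between C1 and C7. N3 keeps its methyl group, C2 its cyclopropyl ring, and C7 the methylene carbon with its group. The formal charges of the nitrone are gone.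

The level B3LYP-D3(BJ)/def2-SVP and the gas phase apply to every barrier here; one set of geometries, from B3LYP-D3(BJ)/def2-SVP, serves both kinds of energy, and the harmonic frequencies come from there too; a barrier means, for both members, the height above the separated molecules; a gap is called only where it is larger than 1.0 kcal/mol; a free energy here means 298.15 K and an ideal gas at 1 atm for every molecule; from two separated molecules a barrier in free energy also counts the free motion that is lost when the two move as one at the saddle point, which the electronic energy leaves out.

In electronic energy, the trifluoromethyl member has a barrier of 6.4 kcal/mol and the fluoro member one of 3.8 kcal/mol; the fluoro member's is the lower by 2.6 kcal/mol.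

For the trifluoromethyl member the barrier in free energy is 21.4 kcal/mol, for the fluoro member it is 18.6 kcal/mol; the fluoro member's is the lower by 2.8 kcal/mol.

Between electronic energy and free energy the two barriers move by +15.0 kcal/mol (the trifluoromethyl member) and +14.8 kcal/mol (the fluoro member); the gap, the fluoro member's barrier less the trifluoromethyl member's, goes from -2.6 kcal/mol to -2.8 kcal/mol: a move of 0.2 kcal/mol.

Among 264 counted pairs that 272 reactions of the class form, the same change of the kind of energy moves a barrier by 13.4 kcal/mol in the median and a pair's gap by 0.5 kcal/mol, sizes without sign; eight of ten gaps move by 0.9 kcal/mol or less; 181 of the pairs have a gap that is called in electronic energy: in free energy the order is kept in 162 of these, turned round in none and too close to call in 19; this pair is one of those counted.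

If a further pair of this class is in question, the gap in electronic energy stands for the gap in free energy, give or take 0.9 kcal/mol in eight cases of ten; a single barrier is another matter: its median move, 13.4 kcal/mol, is at least twice the gap's, 0.5 kcal/mol; these numbers are on the change of the kind of energy alone, not on how true the harmonic treatment is.

The gap of this pair moves by 0.2 kcal/mol, which lies within the 0.9 kcal/mol that covers eight cases of ten; the fluoro member has the lower barrier in electronic energy and in free energy alike: the order holds.

How often such an estimate holds was counted on some computed cases of the class; for further cases it may hold less often.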